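In the drawn structures the reacting atoms carry four different groups. Partner A is `C[N-:6][N+:7]#[C:3]c1ccc(F)cc1`, which bears C3, N6 and N7, and partner B is `[CH:5]#[C:4]Cl`, which bears C4 and C5. C3 bears the fluorophenyl ring and is joined to N7, which in turn is joined to N6; N6 carries a methyl group and the formal negative charge, N7 the formal positive charge. On the other molecule, C4 bears the chlorine atom and C5 a hydrogen atom. Two new bonds are needed to reach the product `C[n:6]1[cH:5][c:4](Cl)[c:3](-c2ccc(F)cc2)[n:7]1`. C3-C4 forms between the two substituted carbon atoms. N6-C5 forms between the methylated nitrogen atom and the unsubstituted end of the alkyne. The atoms C3, C4, C5, N6 and N7 make up the ring of the product.

From the structures alone, the forecaster reasoned that the chlorine atom on C4 and the aryl group on C3 would get in the way of the carbon-carbon contact. It reasoned that C5 would be the more open site. The nitrogen-carbon bond was therefore expected to be the shorter of the two at the saddle point and the further along. The forecaster thought that the dipole would be reactive, and it thought that an alkyne lacking a strong acceptor group would not react as fast as one that has such a group. The aryl group was expected to stabilise the starting dipole slightly, so the forecaster expected a somewhat greater climb.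

How long are the two contacts at the saddle point? The optimised structure has 2.41 Å for C3-C4 and 2.41 Å for N6-C5 at the transition state. For the carbon-carbon contact, the forecast of 2.35 Å for C3-C4 is 0.06 Å shorter than the calculated value and counts as a hit. The forecast of 2.15 Å for N6-C5 is 0.26 Å shorter than the calculated value.

How far has each bond come? Here charges are IAO charges and bond orders are Wiberg bond orders in the IAO basis, at B3LYP-D3(BJ)/def2-SVP. The analysis finds that the bond order of C3-C4 at the transition state, 0.19, and that of N6-C5, 0.19, are about the same. Measured against the product, C3-C4 has covered 15% of the way to its product bond order at the transition state, and N6-C5 has covered 14% of the way to its product bond order. On the question of which bond has advanced further, the blind forecast that N6-C5 would be further along than C3-C4 at the transition state does not hold: at the transition state, C3-C4 and N6-C5 are about equally far along. As to its place between the two ends, the transition state is early, and the path has a single stage.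

Which molecule gives electrons? By the fragment charges, partner A has given up 0.10 e of charge at the transition state.

How high is the climb? For the energies, what follows is electronic energy at ωB97M-V/def2-TZVP on geometries from B3LYP-D3(BJ)/def2-SVP in the gas phase wherever nothing else is named, with each barrier counted from the complex of the two partners. The calculation gives a barrier in electronic energy above the complex of the two partners at ωB97M-V/def2-TZVP//B3LYP-D3(BJ)/def2-SVP in the gas phase that comes to 12.3 kcal/mol. Regarding this height, the blind forecast of 12.0 kcal/mol for the barrier in electronic energy above the complex of the two partners at ωB97M-V/def2-TZVP//B3LYP-D3(BJ)/def2-SVP in the gas phase lies 0.3 kcal/mol under the calculated value and counts as a hit. The step ends with a reaction energy in electronic energy between the minima at the two ends of the path at ωB97M-V/def2-TZVP//B3LYP-D3(BJ)/def2-SVP in the gas phase that comes to -113.0 kcal/mol.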